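At the reactant end of the path every bond is still as drawn in the two starting materials, the nitrone `C/[CH:4]=[N+:8](/C)[O-:5]` and the alkyne `COC(=O)CC[C:2]#[CH:7]`. The whole step, with the reacting atoms labelled, is `C/[CH:4]=[N+:8](/C)[O-:5].COC(=O)CC[C:2]#[CH:7]>>COC(=O)CC[C:2]1=[CH:7][C@H:4](C)[N:8](C)[O:5]1`.

The step drawn here, read from left to right, is a 1,3-dipolar cycloaddition of a nitrone to an alkyne.

Start with the nitrone. C4 carries a methyl group and a hydrogen and is double-bonded to N8. N8 carries the second methyl group and O5, with the formal plus charge on N8 and the formal minus charge on O5. Now the alkyne. C7 is the terminal carbon with its hydrogen, and C2 carries two methylene groups that lead to the methyl ester. The ester group has no labelled atoms, and none of its bonds is drawn as changing.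

Comparing the two sides of the drawing, two new bonds are needed: C4-C7 forms and O5-C2 forms. The drawing pairs the nitrone carbon with the terminal alkyne carbon, and the nitrone oxygen with the alkyne carbon that bears the chain. C4-N8 drops to a single bond. C7-C2 is triple on the left and double on the right. The product is a five-membered ring, with the ester chain on C2, a hydrogen on C7, and a new stereocentre at C4, which keeps its methyl group.

That gives a chemist a short list of things to ask of the calculation, and the numbers need their ground rules. For everything that comes next, what follows is electronic energy at B3LYP-D3(BJ)/def2-SVP in the gas phase, with each barrier counted from the complex of the two partners, wherever nothing else is named. Likewise, by bond order is meant the Wiberg bond order in the IAO basis, by charge the IAO charge.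

The path runs in one stage. Where on the path does the transition state lie? The transition state comes at 38% of the stretch of the path in which the bonds change.

How far apart do C4 and C7 stand at that point, and O5 and C2? Once 38% of the stretch of the path in which the bonds change lies behind, the electronic energy at B3LYP-D3(BJ)/def2-SVP in the gas phase has come to 16.6 kcal/mol above the complex of the two partners; C4-C7 measures 2.15 Å (bond order 0.36), O5-C2 measures 2.18 Å (0.29).

How high is the barrier that has to be paid for this? The calculation gives a barrier of 16.6 kcal/mol at B3LYP-D3(BJ)/def2-SVP in the gas phase, in electronic energy, above the complex of the two partners, and beside it stands a barrier of 19.9 kcal/mol at ωB97M-V/def2-TZVP//B3LYP-D3(BJ)/def2-SVP in the gas phase, in electronic energy, above the complex of the two partners.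

How far have the bond changes come on average at the transition state? Judged by how far the bond changes have come at the transition state, 31% on average (under 40% early, over 60% late), the transition state is early; the per cent of the stretch says where it lies on the way, which is another measure.

The next place to look is again at C4-C7 and O5-C2: once 75% of the stretch of the path in which the bonds change lies behind, the electronic energy at B3LYP-D3(BJ)/def2-SVP in the gas phase has come to 7.1 kcal/mol below the complex of the two partners; C4-C7 measures 1.69 Å (bond order 0.86), O5-C2 measures 1.79 Å (0.72).

At 75% of that stretch the path is not yet at its end: the energy there lies 33.1 kcal/mol above the minimum at the product end of the path. For the whole step the calculation finds a reaction energy of -40.2 kcal/mol at B3LYP-D3(BJ)/def2-SVP in the gas phase, in electronic energy, between the minima at the two ends of the path.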